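The forecaster saw the structures and the bonds that change. It saw no number of the calculation. I take the same drawing as my base: `C1NC([C@@H](CSc2c(c(C(=O)c3c(cc(cc3O)C)OC)[c:5](OC)[cH:2][c:3]2[O:1][CH2:9][CH:6]=[CH2:8])C(=O)OC)NC1=O)=O>>C(C1C(=[C:5](OC)[C@H:2]([CH2:8][CH:6]=[CH2:9])[C:3](=[O:1])C=1SC[C@H]1NC(=O)CNC1=O)C(c1c(O)cc(C)cc1OC)=O)(OC)=O`. The drawing shows the Claisen rearrangement of an allyl aryl ether.

I read the structures first. O1 ties the ring carbon C3 to the allyl chain at C9. The chain runs C9, C6, C8, with its double bond between C6 and C8. C2 is the ring carbon next to C3 and carries a hydrogen. C5 is the next ring carbon and bears a methoxy group. I commit to the drawn changes. C9-O1 breaks and C8-C2 forms. O1-C3 rises to a double bond. C6-C9 turns into a double bond, and C8-C6 falls to a single bond. In the product C2 bears the allyl chain through C8, and the ring is no longer a benzene ring.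

Now the forecast. The forecaster reasoned from the parent allyl phenyl ether. It reasoned that the loss of the benzene ring should cost energy. The forecaster expected the sulfur substituent beside C3 to push the allyloxy group out of the ring plane. That should raise the reactant and place the allyl arm over the ring. The forecaster thought the methoxy group on C5 should enrich C2 in electrons and stabilise the product ring. The ester and aroyl groups should stabilise that ring further. The forecaster judged the cost of the methoxy group next to C2 small because C2 carries a hydrogen. The forecaster concluded that the barrier should lie under that of the parent. For the transition state the forecaster pictured a dissociative structure, with an allyl-like fragment between O1 and C2. It expected C9-O1 to be stretched and C8-C2 to be slightly longer.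

I open the calculation. The source of coordinates and energies is the neural network potential OrbMol v2. One convention now: energies are gas-phase electronic energy, measured from the minimum at the start of the path. The step has a barrier that comes to 35.3 kcal/mol. The blind guess of 34.0 kcal/mol for the barrier came out 1.3 kcal/mol too low. Beside it I set a reaction energy that comes to 3.6 kcal/mol from the first minimum to the last. The path started from one starting conformer.

I turn to the saddle point itself. Bond orders are of Wiberg's kind, taken from GFN2-xTB. At the ring I read a bond order of 1.41 for O1-C3 at the transition state, with a bond order of 1.20 for C3-C2 and a bond order of 1.22 for C2-C5. In the allyl chain I read a bond order of 1.47 for C6-C9 and a bond order of 1.47 for C8-C6.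

The breaking bond comes next. My reference is a C9-O1 distance of 1.44 Å at the start of the path. Against that stand a bond order of 0.32 for C9-O1 in the transition state and a C9-O1 distance of 2.07 Å at the saddle point. The forecast of 2.20 Å for C9-O1 was 0.13 Å too long.

One bond remains, the forming one. I note C8-C2 at 1.56 Å in the path's last minimum for reference. Opposite that I count a bond order of 0.34 for C8-C2 in the transition structure and a C8-C2 distance of 2.18 Å at the saddle point. The forecast of 2.30 Å for C8-C2 turned out 0.12 Å too long. The potential approximates ωB97M-V/def2-TZVPD. To agree with DFT on steps of this kind, the energy of the saddle point was lowered by three tenths of a kcal/mol.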